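`CC(C)[c:1]1[n:3][n:4][n:5](-c2ccccc2)[n:9]1`

An isopropyl group sits on C1 of the five-membered ring and a phenyl group on N5, while N3, N4 and N9 carry no substituent. N9 lies between C1 and N5 on one side of the ring, and N3 and N4 complete the ring on the other side. The step as drawn reads `CC(C)[c:1]1[n:3][n:4][n:5](-c2ccccc2)[n:9]1>>CC(C)[C:1]#[N+:9][N-:5]c1ccccc1.[N:3]#[N:4]`. The step drawn here, read from left to right, is a loss of dinitrogen from a 2,5-disubstituted tetrazole to a nitrile imine. Two bonds break, C1-N3 and N5-N4, so N3 and N4 leave as dinitrogen. In the open chain that remains, N9 links C1 to N5 and carries a formal positive charge, and N5 carries a formal negative charge beside its phenyl group. The isopropyl group stays on C1 and the phenyl group stays on N5 in the drawn change.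

From the structures alone, the forecaster reasoned that the barrier would come from giving up the ring and from building a charge-separated dipole before dinitrogen was complete. It reasoned that the phenyl group should absorb the electron density gathering on N5. The forecaster judged that stretching N5-N4 would be the cheaper move, so it expected N5-N4 to run ahead of C1-N3. The forecaster thought that the two cleavages were coupled through one pi system, and it expected a single event with one transition state and no intermediate. The forecaster assumed that the products would lie near the reactant in energy, and it expected a transition state at a central position along the path.

For the path itself, what follows is electronic energy at B3LYP-D3(BJ)/def2-SVP in the gas phase wherever nothing else is named, with each barrier counted from the minimum at the reactant end of the path. Charges are IAO charges and bond orders are Wiberg bond orders in the IAO basis. Attention goes to C1-N3 and N5-N4: at 3% of the stretch of the path in which the bonds change the electronic energy at B3LYP-D3(BJ)/def2-SVP in the gas phase is 11.7 kcal/mol above the minimum at the reactant end of the path, with C1-N3 at 1.37 Å (bond order 1.27), N5-N4 at 1.45 Å (1.14).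

In which sequence do N5-N4 and C1-N3 change? The blind forecast that N5-N4 would change before C1-N3 along the path holds: along the path N5-N4 changes before C1-N3. N5-N4 is half changed at 30% of the stretch of the path in which the bonds change, and C1-N3 is half changed at 52% of that stretch. As to the form of the path, the blind forecast that the path would run in one stage holds: along the path the bonds change in one stage.

For C1-N3 and N5-N4 once more, at 50% of the stretch of the path in which the bonds change the electronic energy at B3LYP-D3(BJ)/def2-SVP in the gas phase is 37.4 kcal/mol above the minimum at the reactant end of the path, with C1-N3 at 1.64 Å (bond order 0.73), N5-N4 at 2.14 Å (0.39). At 50% of that stretch the path is not yet at its end: the energy there lies 18.7 kcal/mol above the minimum at the product end of the path. The step has a reaction energy in electronic energy between the minima at the two ends of the path at B3LYP-D3(BJ)/def2-SVP in the gas phase that comes to 18.7 kcal/mol. At this level the products lie higher in energy, relative to the reactant, than the forecaster assumed.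

Where on that stretch does the transition state lie? The transition state comes at 57% of the stretch of the path in which the bonds change. The blind forecast that the transition state would be central does not hold: the two breaking bonds have made 68% of their change in bond order at the transition state, on average: by that measure (under 40% early, over 60% late) it is late; where it lies on the way, in per cent of the stretch, is another measure.

How high does the transition state stand? The calculation gives a barrier in electronic energy above the minimum at the reactant end of the path at ωB97M-V/def2-TZVP//B3LYP-D3(BJ)/def2-SVP in the gas phase that comes to 46.2 kcal/mol. Beside it stands a barrier in electronic energy above the minimum at the reactant end of the path at B3LYP-D3(BJ)/def2-SVP in the gas phase that comes to 38.6 kcal/mol. The blind forecast of 40.0 kcal/mol for the barrier in electronic energy above the minimum at the reactant end of the path at B3LYP-D3(BJ)/def2-SVP in the gas phase was 1.4 kcal/mol too high, which counts as a hit.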